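In `c1cc(C[C:8](Cc2ccncc2)=[O+:4][O-:7])ccn1>>c1cc(C[C:8]2(Cc3ccncc3)[O:7][O:4]2)ccn1` the bond to be made is C8-O7, and C8-O4 drops to a single bond. No atom leaves, and no bond is broken outright. In the reactant `[O-:7][O+:4]=[C:8](Cc1ccncc1)Cc1ccncc1`, C8 is double-bonded to O4, O4 carries the positive formal charge, and O7, bonded to O4, carries the negative one. C8 also bears two methylene groups, and each of these leads to a pyridine ring, attached at the ring carbon opposite the nitrogen. In the product `c1cc(C[C:8]2(Cc3ccncc3)[O:7][O:4]2)ccn1` the formal charges are gone, and C8 has four single bonds: two to the methylene groups and one to each oxygen. The product holds a three-membered ring of one carbon and two oxygens. The step drawn here, read from left to right, is a closure of a carbonyl oxide to a dioxirane.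

The saddle point between these two structures and the minima on both sides were optimised at B3LYP-D3(BJ)/def2-SVP, and every other level named below is a single point on those geometries. The discussion covers this one saddle point and these levels alone. How high is the barrier at the level of the geometries? How far does the number differ at each of the other levels, and in which direction? And what energy separates the two ends of the step? What follows is electronic energy at B3LYP-D3(BJ)/def2-SVP in the gas phase wherever nothing else is named, with each barrier counted from the reactant at its lowest located minimum.

The shifts come before the barriers, beginning with the level that keeps the basis set of the optimisation: going from B3LYP-D3(BJ)/def2-SVP to B3LYP/def2-SVP//B3LYP-D3(BJ)/def2-SVP, in electronic energy in the gas phase, moves the barrier, counted from the reactant at its lowest located minimum, by 0.6 kcal/mol, which counts as about the same. Then comes a level with B3LYP on another basis set: going from B3LYP-D3(BJ)/def2-SVP to B3LYP/6-31G(d)//B3LYP-D3(BJ)/def2-SVP, in electronic energy in the gas phase, moves the barrier, counted from the reactant at its lowest located minimum, by 0.7 kcal/mol, which counts as about the same (this shift includes the effect of dropping the dispersion correction). The third level has another functional as well as another basis set: going from B3LYP-D3(BJ)/def2-SVP to ωB97X-D/6-311+G(d,p)//B3LYP-D3(BJ)/def2-SVP, in electronic energy in the gas phase, raises the barrier, counted from the reactant at its lowest located minimum, by 1.4 kcal/mol.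

The barriers themselves now stand in that order, opened by the level of the geometries. For the step as drawn, the calculation finds a barrier in electronic energy above the reactant at its lowest located minimum at B3LYP-D3(BJ)/def2-SVP in the gas phase that comes to 21.6 kcal/mol. Next stands a barrier in electronic energy above the reactant at its lowest located minimum at B3LYP/def2-SVP//B3LYP-D3(BJ)/def2-SVP in the gas phase that comes to 22.2 kcal/mol. The single point after that yields a barrier in electronic energy above the reactant at its lowest located minimum at B3LYP/6-31G(d)//B3LYP-D3(BJ)/def2-SVP in the gas phase that comes to 20.9 kcal/mol. The series of barriers closes with a barrier in electronic energy above the reactant at its lowest located minimum at ωB97X-D/6-311+G(d,p)//B3LYP-D3(BJ)/def2-SVP in the gas phase that comes to 23.0 kcal/mol.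

There remains the energy between the reactant and the product, taken in the order already used. The optimisation level has a -19.3 kcal/mol reaction energy in electronic energy between the separate, relaxed molecules of the two sides at B3LYP-D3(BJ)/def2-SVP in the gas phase. Next in the series comes a -19.4 kcal/mol reaction energy in electronic energy between the separate, relaxed molecules of the two sides at B3LYP/def2-SVP//B3LYP-D3(BJ)/def2-SVP in the gas phase. The single point after that has a -20.0 kcal/mol reaction energy in electronic energy between the separate, relaxed molecules of the two sides at B3LYP/6-31G(d)//B3LYP-D3(BJ)/def2-SVP in the gas phase. The last entry is a -20.3 kcal/mol reaction energy in electronic energy between the separate, relaxed molecules of the two sides at ωB97X-D/6-311+G(d,p)//B3LYP-D3(BJ)/def2-SVP in the gas phase.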